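Take a look at the drawing with me: `COC(=O)O[CH:7]=[CH2:5].CC(C)[C:6](=[O:1])[O:2][OH:8]>>COC(=O)O[C@H:7]1[CH2:5][O:8]1.CC(C)[C:6]([OH:1])=[O:2]`. The step drawn here, read from left to right, is an epoxidation of an alkene by a peracid (the Prilezhaev reaction).

What sits on the two alkene carbons? C7 carries the oxygen of a methyl carbonate group, and C5 is a bare methylene end. That molecule is methyl vinyl carbonate, `C=COC(=O)OC`. And its partner? The peracid `CC(C)[C:6](=[O:1])[O:2][OH:8]` has an isopropyl group on C6. C6 is doubly bonded to O1 and singly bonded to O2, O2 is joined to O8 by the peroxide link, and H8 sits on O8.

What stands on the right? You find two molecules there. The epoxide `COC(=O)O[C@H]1CO1` has a three-membered ring with one oxygen in it, and `CC(C)C(=O)O` is isobutyric acid.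

Which bonds are new? C5-O8 and C7-O8 form, and both end at the same oxygen. H8-O1 forms as well, and O1 is now the hydroxyl oxygen of the acid. Which bonds are gone? O8-H8 and O8-O2 break, and the peracid parts with O8 altogether. C5-C7 drops to a single bond. In the acid, C6-O1 drops to a single bond and O2-C6 rises to a double bond. C7 is a stereocentre in the product, with one configuration written.

Everything here is at B3LYP-D3(BJ)/def2-SVP in the gas phase, the geometries and harmonic frequencies too; both reaction energies are differences between the separate, relaxed molecules of the two sides, product side less reactant side; throughout this class two molecules become two others; free energies are for ideal gases at 298.15 K, each species at 1 atm. The electronic reaction energy of this step, -48.0 kcal/mol, becomes -46.1 kcal/mol in free energy: the correction amounts to +1.9 kcal/mol. By itself the entropy term is +0.8 kcal/mol: no molecule is gained or lost, so little free motion is traded for vibration or back; the rest of the correction, +1.1 kcal/mol, is zero-point energy and thermal enthalpy. Taking every class together, over 2,071 computed steps in which two molecules become two others, none larger than 23 non-hydrogen atoms, the middle one of the corrections is +1.9 kcal/mol; four in five stay between +0.1 kcal/mol and +3.7 kcal/mol; so a step of no known class is estimated by its electronic reaction energy plus 1.9 kcal/mol, with 1.8 kcal/mol as the margin. A step run backwards has the opposite correction, though, so that estimate holds only for steps like those counted. In this one class 503 steps are counted: median correction +1.9 kcal/mol, four fifths of them between +1.4 kcal/mol and +2.4 kcal/mol; this step lies inside that range. The class's rule gives a further step's reaction energy in free energy as its electronic reaction energy plus 1.9 kcal/mol, give or take 0.5 kcal/mol, as far as that range reaches from the median; such a margin covers the correction alone and says nothing of how accurate either reaction energy is. On this step the rule by the count of molecules gives -46.1 kcal/mol, which is the computed value to the tenth. With the class's median, -48.0 kcal/mol plus 1.9 kcal/mol, the estimate for this step, -46.1 kcal/mol, meets the computed value to the tenth; the two estimates are equally close.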